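`COC(=O)[C:2]#[N+:4][N-:7]C.OC[C:9]#[CH:1]`

Trace the path by which the two molecules join into one ring, and state how high its barrier stands.

The ring of atoms in which the bonds change holds five atoms, C2, N4 and N7 from one partner and C9 and C1 from the other, in the reaction `COC(=O)[C:2]#[N+:4][N-:7]C.OC[C:9]#[CH:1]>>COC(=O)[c:2]1[n:4][n:7](C)[cH:1][c:9]1CO`. One partner, `C[N-:7][N+:4]#[C:2]C(=O)OC`, offers a chain of three reacting atoms: C2 carries the ester group and is drawn with a triple bond to N4, which has a formal positive charge, and N4 is joined by a single bond to N7, which has a formal negative charge and carries a methyl group. The other partner, `[CH:1]#[C:9]CO`, has a triple bond between C9 and C1; C9 carries the hydroxymethyl group and C1 carries a hydrogen. Two bonds form to close the ring, C2-C9 and N7-C1, and they join the two ends of the chain to the two carbons of the triple bond. In the drawn product, `COC(=O)[c:2]1[n:4][n:7](C)[cH:1][c:9]1CO`, the ring holds C2, N4, N7, C1 and C9, with the ester group on C2, the methyl group on N7, the hydroxymethyl group on C9 and the hydrogen on C1. C2-N4, N4-N7 and C9-C1 are the three bonds already present that end up inside the new ring.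

The step drawn here, read from left to right, is a 1,3-dipolar cycloaddition of a nitrile imine to an alkyne.

In the calculation, the level is B3LYP-D3(BJ)/def2-SVP in the gas phase, the energies are given in electronic energy and a barrier is counted from the complex of the two partners, unless something else is named. Likewise, the charges are IAO charges and the bond orders are of Wiberg's kind, in the IAO basis.

Where does the transition state lie? The transition state lies at 20% of the stretch of the path in which the bonds change. How high does the path stand at that point? It carries a 10.4 kcal/mol barrier at B3LYP-D3(BJ)/def2-SVP in the gas phase, in electronic energy, above the complex of the two partners, beside a 12.7 kcal/mol barrier at ωB97M-V/def2-TZVP//B3LYP-D3(BJ)/def2-SVP in the gas phase, in electronic energy, above the complex of the two partners. How far have the two forming bonds come at the transition state? At the transition state the two forming bonds stand, on average, at 15% of their change in bond order; under 40% counts as early and over 60% as late, so it is early; the per cent of the stretch measures something else, the place on the way. The path runs in one stage.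

Next on the path, look at C2-C9 and N7-C1: the point at 25% of the stretch of the path in which the bonds change has an electronic energy at B3LYP-D3(BJ)/def2-SVP in the gas phase of 10.1 kcal/mol above the complex of the two partners, with 2.31 Å for C2-C9 (bond order 0.27), 2.39 Å for N7-C1 (0.22). Then, at the same two bonds, the point at 75% of that stretch has an energy of -48.4 kcal/mol, with 1.62 Å for C2-C9 (bond order 1.03), 1.82 Å for N7-C1 (0.88).

The point at 75% of that stretch is not the path's end: its energy stands 60.5 kcal/mol above the minimum at the product end of the path. For the step as a whole, the calculation finds a reaction energy of -108.9 kcal/mol at B3LYP-D3(BJ)/def2-SVP in the gas phase, in electronic energy, between the minima at the two ends of the path.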